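Look at what has to be made and broken in `C/[N:3]=[C:6](\C)[O:8][C:4](=O)C1CCC1>>C[N:3]([C:6](C)=[O:8])[C:4](=O)C1CCC1`: N3-C4 has to be made, and O8-C4 has to be broken. The step drawn here, read from left to right, is a Mumm rearrangement.

Read the reactant from the nitrogen end. N3 carries a methyl group and is double-bonded to C6. C6 carries a second methyl group and a single bond to O8. O8 has two carbon neighbours, C6 and C4, and bridges the two halves of the molecule. C4 is the carbon of an acyl group: it has its own carbonyl oxygen, and its third bond goes to a cyclobutane ring. That ring has four carbons and is drawn the same on both sides of the arrow. Nothing else enters or leaves: reactant and product are built from the same atoms, and the bonds to hydrogen are drawn the same on both sides.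

In the step, N3-C4 forms and O8-C4 breaks, so the acyl carbon C4 exchanges an oxygen neighbour for a nitrogen neighbour. Two further bonds change their order. C6-O8 rises to a double bond, and C6-N3 drops to a single bond.

The new bond in the product is N3-C4, and N3 now bears three carbons: its methyl group, C6 and C4. C6 now bears O8 as a carbonyl oxygen, which makes it the carbon of an acetyl group on the nitrogen. C4 bears its carbonyl oxygen, the ring and N3, so the one nitrogen carries two acyl groups.

Gas phase, electronic energies, barriers from the reactant at its lowest located minimum; the geometries come from B3LYP-D3(BJ)/def2-SVP.

Between B3LYP-D3(BJ)/def2-SVP and B3LYP-D3(BJ)/def2-TZVP this step's barrier moves by 0.0 kcal/mol: from 17.6 kcal/mol to 17.6 kcal/mol.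

Among the 110 steps of its class computed alike the median move is -0.1 kcal/mol; between -0.6 kcal/mol and +0.5 kcal/mol lie eight of ten: this step lies inside that span.

A small median move, -0.1 kcal/mol: what counts on a next step of this class computed alike is the allowance, 0.6 kcal/mol around the barrier at B3LYP-D3(BJ)/def2-SVP with the median added: it held in eight of ten or more of these steps.

On this step itself 17.6 kcal/mol with the median added gives 17.5 kcal/mol, 0.1 kcal/mol from the 17.6 kcal/mol at B3LYP-D3(BJ)/def2-TZVP: within that allowance; with nothing added the two barriers lie 0.0 kcal/mol apart; this step is one of the 110 steps counted.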